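`C[SiH:1](C)[CH2:6][C:4](c1cccc(C#N)c1)=[O:5]`

Start with the drawing. Si1 carries two methyl groups and a hydrogen, and it is bonded to the methylene carbon C6. C6 is bonded to the carbonyl carbon C4, and C4 holds the oxygen O5 and a benzene ring with a cyano group meta to the carbonyl. The step as drawn is `C[SiH:1](C)[CH2:6][C:4](c1cccc(C#N)c1)=[O:5]>>C[SiH:1](C)[O:5][C:4](c1cccc(C#N)c1)=[CH2:6]`.

The step drawn here, read from left to right, is a 1,3-shift of a silyl group from carbon to oxygen.

Si1-O5 forms and Si1-C6 breaks. C6-C4 rises to a double bond and C4-O5 drops to a single bond. Now the practical questions. How high is the climb? What happens to that figure from one kind of energy to the next, from one method to another, and once a solvent is added?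

The level is ωB97M-V/def2-TZVP//B3LYP-D3(BJ)/def2-SVP in the gas phase and the energies are given in electronic energy, unless something else is named; a barrier is counted from the reactant at its lowest located minimum. The calculation finds a barrier of 30.3 kcal/mol in electronic energy above the reactant at its lowest located minimum at ωB97M-V/def2-TZVP//B3LYP-D3(BJ)/def2-SVP in the gas phase.

What does that figure become once the molecule is allowed to vibrate? Zero-point energy brings a barrier of 29.4 kcal/mol in electronic energy with zero-point energy above the reactant at its lowest located minimum at ωB97M-V/def2-TZVP//B3LYP-D3(BJ)/def2-SVP in the gas phase. Enthalpy gives a barrier of 28.9 kcal/mol in enthalpy above the reactant at its lowest located minimum at ωB97M-V/def2-TZVP//B3LYP-D3(BJ)/def2-SVP in the gas phase. The free energy of activation is the difference in free energy between the transition state and the reactant. The harmonic treatment comes to a barrier of 30.7 kcal/mol in free energy (harmonic, 1 atm) above the reactant at its lowest located minimum at ωB97M-V/def2-TZVP//B3LYP-D3(BJ)/def2-SVP in the gas phase. Handling the low modes in another way yields a barrier of 30.2 kcal/mol in free energy (low modes after Grimme, 1 atm) above the reactant at its lowest located minimum at ωB97M-V/def2-TZVP//B3LYP-D3(BJ)/def2-SVP in the gas phase. Moving to the other standard state, the harmonic route shows a barrier of 30.7 kcal/mol in free energy (harmonic, 1 M) above the reactant at its lowest located minimum at ωB97M-V/def2-TZVP//B3LYP-D3(BJ)/def2-SVP in the gas phase. The low-mode route there shows a barrier of 30.2 kcal/mol in free energy (low modes after Grimme, 1 M) above the reactant at its lowest located minimum at ωB97M-V/def2-TZVP//B3LYP-D3(BJ)/def2-SVP in the gas phase.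

Now keep the structures and swap the method. On the geometries optimised at B3LYP-D3(BJ)/def2-SVP, the saddle point's and those of the minima on both sides, the barrier in electronic energy above the reactant at its lowest located minimum in the gas phase comes to 33.9 kcal/mol at B3LYP-D3(BJ)/def2-SVP, 30.8 kcal/mol at M06-2X/def2-TZVP, 32.9 kcal/mol at PBE0-D3(BJ)/def2-SVP, 30.8 kcal/mol at PBE0-D3(BJ)/def2-TZVP and 30.3 kcal/mol at ωB97M-V/def2-TZVP. Taking the geometry's own level as the reference, in electronic energy in the gas phase, the change from B3LYP-D3(BJ)/def2-SVP to M06-2X/def2-TZVP//B3LYP-D3(BJ)/def2-SVP lowers the barrier, counted from the reactant at its lowest located minimum, by 3.1 kcal/mol. The next comparison runs the same way: in electronic energy in the gas phase, the change from B3LYP-D3(BJ)/def2-SVP to PBE0-D3(BJ)/def2-SVP//B3LYP-D3(BJ)/def2-SVP moves the barrier, counted from the reactant at its lowest located minimum, by 1.0 kcal/mol, which counts as about the same. Then in electronic energy in the gas phase, the change from B3LYP-D3(BJ)/def2-SVP to PBE0-D3(BJ)/def2-TZVP//B3LYP-D3(BJ)/def2-SVP lowers the barrier, counted from the reactant at its lowest located minimum, by 3.1 kcal/mol.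

Solvent comes next, with two models for each of two solvents. Here, going from the gas phase to a conductor-like polarizable continuum model of acetonitrile at B3LYP-D3(BJ)/def2-SVP, in electronic energy, raises the barrier, counted from the reactant at its lowest located minimum, by 1.4 kcal/mol. With the second model, going from the gas phase to the SMD (solvation model based on density) continuum model of acetonitrile at B3LYP-D3(BJ)/def2-SVP, in electronic energy, raises the barrier, counted from the reactant at its lowest located minimum, by 1.2 kcal/mol. For the other solvent, going from the gas phase to a conductor-like polarizable continuum model of toluene at B3LYP-D3(BJ)/def2-SVP, in electronic energy, moves the barrier, counted from the reactant at its lowest located minimum, by 0.8 kcal/mol, which counts as about the same. Then going from the gas phase to the SMD (solvation model based on density) continuum model of toluene at B3LYP-D3(BJ)/def2-SVP, in electronic energy, moves the barrier, counted from the reactant at its lowest located minimum, by 0.8 kcal/mol, which counts as about the same.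

Where does the step lead? The path has a reaction energy in electronic energy between the minima at the two ends of the path at B3LYP-D3(BJ)/def2-SVP in the gas phase that comes to -5.9 kcal/mol. The step ends with a reaction energy in electronic energy between the minima at the two ends of the path at ωB97M-V/def2-TZVP//B3LYP-D3(BJ)/def2-SVP in the gas phase that comes to -8.0 kcal/mol.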